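Which bonds change in `C[N:8]([C:3](N)=O)[CH2:4][OH:9]>>C[N:8]=[CH2:4].N[C:3](=O)[OH:9]`, and what barrier does this step carry? The bonds change in a ring of four atoms at the saddle point: C3, O9, C4 and N8. The class of this step gathers steps that start from one molecule, drawn from two public data sets and recomputed at one level, in each of which, as here, a carbon-oxygen bond forms, a carbon-nitrogen bond breaks, a carbon-oxygen bond breaks and a carbon-nitrogen single bond becomes a double bond. In the steps of one class the same bonds change and the same ones share an atom; the members have at most 10 non-hydrogen atoms. The reactant `C[N:8]([CH2:4][OH:9])[C:3](N)=O` is a urea with one amino group and one substituted nitrogen, N8. N8 carries three carbon neighbours: a methyl group, the carbonyl carbon C3 and the methylene carbon C4. C3 bears N8, a doubly bonded oxygen and the amino group. C4 bears N8, two hydrogens and the hydroxyl oxygen O9, and O9 carries one hydrogen. In the reactant, O9 and C3 are linked only through C4 and N8. In the step, the new bond C3-O9 forms, N8-C3 breaks, C4-O9 breaks and C4-N8 rises to a double bond. N8 is the atom shared by the two carbon-nitrogen bonds that change, and O9 is the atom shared by the two carbon-oxygen bonds that change. Two molecules result. The imine `[CH2:4]=[N:8]C` has a new double bond between N8 and C4, with N8 now bearing the methyl group and C4 a terminal methylene. The carbamic acid `N[C:3](=O)[OH:9]` has the new bond C3-O9, with C3 now bearing the amino group, the doubly bonded oxygen and the hydroxyl oxygen O9. In this class one molecule passes through the saddle point; its barriers here are measured from the minimum at the reactant end of the path, at B3LYP-D3(BJ)/def2-SVP, on that level's own geometries and harmonic frequencies, the gas ideal at 1 atm, 298.15 K. Zero-point energy, thermal enthalpy and entropy all change on the way up; the first two changes, and minus the temperature times the third, make the electronic barrier a free energy of activation. In free energy the barrier of this step reads 67.1 kcal/mol, in electronic energy 70.3 kcal/mol: they differ by the correction, -3.2 kcal/mol. The class is counted over 134 steps: their median correction is -2.9 kcal/mol, and four in five of them fall between -4.4 kcal/mol and -1.5 kcal/mol; the step told here lies inside that range. On a further step of the class take 2.9 kcal/mol off the electronic barrier and keep a margin of 1.5 kcal/mol: that held in at least four of five counted steps. The rule's answer for this step is 67.4 kcal/mol, the calculated barrier 67.1 kcal/mol; they part by 0.3 kcal/mol: inside the margin.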